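`C[c:9]1[n:3][n:8](-c2cc(F)cc(F)c2)[c:7](=O)[o:6]1`

How high is the barrier of the step below, and which number does that phrase name here? A methyl group sits on C9 and a difluorophenyl group sits on N8. C7 carries the carbonyl oxygen, O6 joins C7 to C9, and N3 joins C9 to N8. The reactant is a five-membered ring. The step as drawn is `C[c:9]1[n:3][n:8](-c2cc(F)cc(F)c2)[c:7](=O)[o:6]1>>C[C:9]#[N+:3][N-:8]c1cc(F)cc(F)c1.O=[C:7]=[O:6]`. As drawn, from left to right, this step is a loss of carbon dioxide from a 1,3,4-oxadiazol-2(3H)-one to a nitrile imine. Two bonds break, C9-O6 and N8-C7. C7 leaves with O6 and the carbonyl oxygen as carbon dioxide, while C9, N3 and N8 keep the methyl and the difluorophenyl group.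

From the structures one would expect a costly transition state, with two strong sigma bonds to break and a delocalised ring to give up. The methyl group on C9 should give little help. The difluorophenyl group on N8 should spread the negative charge of the dipole, and the forecaster reasoned that its fluorines would nudge the barrier down. The forecaster judged carbon dioxide very stable and the nitrile imine a high-energy species. It reasoned that the conjugation of the ring would be lost on the product side. The forecaster expected the step to be uphill on electronic energy alone.

Now the energies. What follows is electronic energy at ωB97M-V/def2-TZVP on geometries from B3LYP-D3(BJ)/def2-SVP in the gas phase wherever nothing else is named, with each barrier counted from the reactant at its lowest located minimum. The saddle point carries a barrier in electronic energy above the reactant at its lowest located minimum at ωB97M-V/def2-TZVP//B3LYP-D3(BJ)/def2-SVP in the gas phase that comes to 59.1 kcal/mol. The blind forecast of 39.0 kcal/mol for the barrier in electronic energy above the reactant at its lowest located minimum at ωB97M-V/def2-TZVP//B3LYP-D3(BJ)/def2-SVP in the gas phase lies 20.1 kcal/mol under the calculated value.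

The level of theory is the next thing to vary, on the same geometries. The barrier in electronic energy above the reactant at its lowest located minimum in the gas phase, always with the saddle point and the minima on both sides as optimised at B3LYP-D3(BJ)/def2-SVP, comes to 53.6 kcal/mol at B3LYP-D3(BJ)/def2-SVP, 58.5 kcal/mol at PBE0-D3(BJ)/def2-TZVP, 58.7 kcal/mol at ωB97X-D/def2-TZVP and 59.1 kcal/mol at ωB97M-V/def2-TZVP. Going from B3LYP-D3(BJ)/def2-SVP to PBE0-D3(BJ)/def2-TZVP//B3LYP-D3(BJ)/def2-SVP, in electronic energy in the gas phase, raises the barrier, counted from the reactant at its lowest located minimum, by 4.9 kcal/mol. In the same comparison, going from B3LYP-D3(BJ)/def2-SVP to ωB97X-D/def2-TZVP//B3LYP-D3(BJ)/def2-SVP, in electronic energy in the gas phase, raises the barrier, counted from the reactant at its lowest located minimum, by 5.1 kcal/mol.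

Where does the step lead? The path ends with a reaction energy in electronic energy between the minima at the two ends of the path at ωB97M-V/def2-TZVP//B3LYP-D3(BJ)/def2-SVP in the gas phase that comes to 42.6 kcal/mol. The geometry's own level yields a reaction energy in electronic energy between the minima at the two ends of the path at B3LYP-D3(BJ)/def2-SVP in the gas phase that comes to 37.1 kcal/mol. The calculation also gives a reaction energy in electronic energy between the separate, relaxed molecules of the two sides at ωB97M-V/def2-TZVP//B3LYP-D3(BJ)/def2-SVP in the gas phase that comes to 47.5 kcal/mol. The blind forecast of 14.0 kcal/mol for the reaction energy in electronic energy between the separate, relaxed molecules of the two sides at ωB97M-V/def2-TZVP//B3LYP-D3(BJ)/def2-SVP in the gas phase lies 33.5 kcal/mol under the calculated value.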